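What was the forecaster's first thought on seeing these two structures? Here they are, class: `C[C:6]#[N+:5][CH2-:4].CCC/[CH:1]=[CH:8]\C>>CCC[C@H:1]1[C:6](C)=[N:5][CH2:4][C@H:8]1C`. The step drawn here, read from left to right, is a 1,3-dipolar cycloaddition of a nitrile ylide to an alkene. Partner A is `[CH2-:4][N+:5]#[C:6]C`, which bears C4, N5 and C6, and partner B is `C/[CH:8]=[CH:1]\CCC`, which bears C1 and C8.

The forecaster thought that the occupied orbital of the ylide would donate into the empty orbital of the alkene. Before you follow that thought further, read the drawing with me. C4 is a methylene end bonded to N5, and N5 is bonded to C6, which carries a methyl group. Across the double bond, C1 carries a propyl group and C8 a methyl group, and the two groups are cis. Which bonds must form? Two of them: C6-C1 and C4-C8. The drawn product holds a five-membered ring with a carbon-nitrogen double bond.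

Now back to that orbital. Where would it sit? The forecaster reasoned that C4 would carry the greater share of it, which is probably a mistake: in a simple nitrile ylide that share usually lies on the nitrile carbon, here C6. On that premise it reasoned that C4 would also be the more nucleophilic end, though that end too is probably C6. The forecaster concluded that C4-C8 would be the shorter forming bond at the transition state. It expected C6-C1 to be the longer one. And how would the transition state look as a whole? The forecaster judged the ylide to be very reactive and the reaction strongly exothermic. It concluded that the transition state would be early. What of the barrier? The forecaster expected the free-energy barrier to stand above the electronic one. It reasoned that two separate molecules would lose translational and rotational freedom on joining.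

Now to the calculation: here the level is ωB97M-V/def2-TZVP//B3LYP-D3(BJ)/def2-SVP in the gas phase, energies are told in free energy (low modes after Grimme, 1 M) and a barrier is measured from the separated molecules, save where something else is named. Start with the two sides of the drawing. Between them stands a reaction energy of -58.8 kcal/mol in free energy (low modes after Grimme, 1 M) between the separate, relaxed molecules of the two sides at ωB97M-V/def2-TZVP//B3LYP-D3(BJ)/def2-SVP in the gas phase. What about the climb? You can split its electronic part into pieces of distortion and interaction. The 11.3 kcal/mol of electronic energy to distort partner A, the 5.4 kcal/mol of electronic energy to distort partner B and the electronic interaction energy of -10.7 kcal/mol between them add up to the barrier of 6.0 kcal/mol in electronic energy above the separated molecules at B3LYP-D3(BJ)/def2-SVP in the gas phase. The climb for the step as drawn comes out as a barrier that comes to 20.6 kcal/mol in free energy (low modes after Grimme, 1 M) above the separated molecules at ωB97M-V/def2-TZVP//B3LYP-D3(BJ)/def2-SVP in the gas phase. The blind forecast of 23.0 kcal/mol for the barrier in free energy (low modes after Grimme, 1 M) above the separated molecules at ωB97M-V/def2-TZVP//B3LYP-D3(BJ)/def2-SVP in the gas phase turned out 2.4 kcal/mol too high.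

Next comes the geometry. Take the new bond to the propyl-bearing carbon: the saddle point has C6-C1 at 2.41 Å at the transition state. The forecast of 2.55 Å for C6-C1 turned out 0.14 Å too long, which counts as a hit. Now go to the methylene end of the ylide, where you read C4-C8 at 2.51 Å. The forecast of 2.25 Å for C4-C8 turned out 0.26 Å too short. The guess that C4-C8 would be the shorter forming bond did not hold.

Look at the finished ring for scale: it has C6-C1 at 1.53 Å at the product end of the path and C4-C8 at 1.55 Å. To talk about bonding you need a yardstick: charges are IAO charges and bond orders are Wiberg bond orders in the IAO basis, at B3LYP-D3(BJ)/def2-SVP. How far have the new bonds come? The saddle point carries a bond order of 0.23 for C6-C1 at the transition state and a bond order of 0.24 for C4-C8. In the same structure the framework has a bond order of 1.66 for C1-C8 and a bond order of 1.43 for C4-N5. At the transition state, C6-C1 and C4-C8 are about equally far along. On average the two forming bonds stand at 24% of their change in bond order at the transition state. And the look of the transition state as a whole? The blind forecast that the transition state would be early holds: the transition state is early.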